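In `O=c1o[cH:4][cH:2][cH:1][cH:9]1` the ring oxygen sits on C4 and the carbonyl carbon on C9, each of those two carbons carries one hydrogen, and C2 and C1 lie between them. The partner, `C/[CH:5]=[CH:8]\CO`, has a methyl group on C5 and a hydroxymethyl group on C8, one hydrogen on each, with the two groups drawn cis across C8-C5. Product side: `C[C@@H:5]1[C@H:4]2OC(=O)[C@H:9]([CH:1]=[CH:2]2)[C@@H:8]1CO`. The step drawn here, read from left to right, is a Diels-Alder reaction of a 2-pyrone with an alkene. Writing the pyrone ring with localised bonds, its two ring double bonds are C2-C4 and C9-C1, with a single bond C1-C2 joining them. Two bonds form: C9-C8 forms between the ring carbon beside the carbonyl and the alkene carbon with the hydroxymethyl group, and C4-C5 forms between the ring carbon beside the oxygen and the alkene carbon with the methyl group. No bond is lost outright. C2-C4 drops to a single bond, C9-C1 drops to a single bond, and C8-C5 drops to a single bond, while C1-C2 rises to a double bond. The product is a bridged bicyclic lactone: a six-membered carbocycle spanned by a two-atom ester bridge. C4 and C9 are the two bridgeheads. C4, C5, C8 and C9 are all drawn as stereocentres, each with one hydrogen. One set of geometries, optimised at B3LYP-D3(BJ)/def2-SVP, serves both levels; the comparison is of electronic energies in the gas phase; a reaction energy is the difference between the separate, relaxed molecules of the two sides. This step's reaction energy reads -25.9 kcal/mol at B3LYP-D3(BJ)/def2-SVP and -31.7 kcal/mol at ωB97M-V/def2-TZVP: the reaction energy shifts by -5.8 kcal/mol. For this class (317 counted steps), the shift has a median of -5.2 kcal/mol, eight of ten from -6.4 kcal/mol to -4.2 kcal/mol; this step is among those counted and lies inside that span. On a further step of the class, the estimate of the reaction energy at ωB97M-V/def2-TZVP is the value at B3LYP-D3(BJ)/def2-SVP less 5.2 kcal/mol, usually to within 1.2 kcal/mol, as far as that span reaches from the median; the margin is on the shift between the two levels alone, not on how accurate either level is. On this step: -25.9 kcal/mol less 5.2 kcal/mol gives -31.1 kcal/mol, where ωB97M-V/def2-TZVP gives -31.7 kcal/mol, 0.6 kcal/mol away, inside the margin.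

How often such an estimate holds was counted on some computed cases of the class; for further cases it may hold less often.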